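`[BH3-:4][NH3+:9].C/[N:1]=[CH:6]/CC(F)F>>[BH2:4][NH2:9].C[NH:1][CH2:6]CC(F)F`

`[BH3-:4][NH3+:9].C/[N:1]=[CH:6]/CCC#N>>[BH2:4][NH2:9].C[NH:1][CH2:6]CCC#N`

The two reactions drawn here belong to one class: read from left to right, each is a transfer of two hydrogens from an amine borane to an imine.

Same in both: the amine borane, with B4 bonded to N9, H4 on B4 and H9 on N9, and the imine core, with a methyl group on N1 and a double bond between N1 and C6. The bond changes are shared by the difluoromethyl member and the cyanomethyl member. Two bonds form, H9-N1 and H4-C6. Two break, H9-N9 and B4-H4. C6-N1 drops to a single bond. C6 also carries an unlabelled methylene carbon, and the one change sits on that carbon: a difluoromethyl group in the difluoromethyl member, a cyanomethyl group in the cyanomethyl member. So the changed group stands further off, with the methylene between it and C6. Products: the aminoborane `BN` in both, plus the secondary amine `CNCCC(F)F` from the difluoromethyl member and `CNCCCC#N` from the cyanomethyl member.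

Both levels use one set of geometries, optimised at B3LYP-D3(BJ)/def2-SVP; the two barriers have the same kind of zero: the separated molecules; the barriers are given in electronic energy, in the gas phase; at 1.0 kcal/mol or less a gap counts as too close to call.

At B3LYP-D3(BJ)/def2-SVP, the difluoromethyl member has a barrier of 3.4 kcal/mol and the cyanomethyl member one of 5.5 kcal/mol, a gap of 2.1 kcal/mol with the difluoromethyl member as the lower.

The difluoromethyl member's barrier stands at 9.4 kcal/mol and the cyanomethyl member's at 9.4 kcal/mol at B3LYP-D3(BJ)/def2-TZVP, alike to the tenth and so too close to call.

Going from B3LYP-D3(BJ)/def2-SVP to B3LYP-D3(BJ)/def2-TZVP, the barrier of the difluoromethyl member moves by +6.0 kcal/mol, that of the cyanomethyl member by +3.9 kcal/mol: the gap (the cyanomethyl member's barrier less the difluoromethyl member's) goes from +2.1 kcal/mol to 0.0 kcal/mol and so moves by 2.1 kcal/mol.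

Among 78 counted pairs that 80 reactions of the class form, 4.7 kcal/mol is the median size of a barrier's move and 0.4 kcal/mol that of a gap's; eight of ten gaps move by 0.9 kcal/mol or less; taken over the 46 pairs whose gap is called at B3LYP-D3(BJ)/def2-SVP: the same order at B3LYP-D3(BJ)/def2-TZVP in 37, the other order in none, too close to call in 9; this pair is among those counted.

If a further pair of this class is in question, carry the gap over from B3LYP-D3(BJ)/def2-SVP to B3LYP-D3(BJ)/def2-TZVP unchanged and allow 0.9 kcal/mol, which covers eight cases of ten; a barrier by itself moves by 4.7 kcal/mol in the median, at least twice as far as a gap (0.4 kcal/mol); how true either level is lies outside these numbers.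

Worked on this pair: a move of 2.1 kcal/mol, beyond the allowance of 0.9 kcal/mol; the difluoromethyl member has the lower barrier at B3LYP-D3(BJ)/def2-SVP; at B3LYP-D3(BJ)/def2-TZVP the two are too close to call.

How often such an estimate holds was counted on some computed cases of the class; for further cases it may hold less often.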